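Notes on a pair, the phenyl member first, `CO[C:3]([O:6][CH2:8][C:7](c1ccccc1)=[CH2:4])=[S:5]>>CO[C:3](=[O:6])[S:5][CH2:4][C:7](c1ccccc1)=[CH2:8]`, and then the ethoxycarbonyl member, `CCOC(=O)[C:7](=[CH2:4])[CH2:8][O:6][C:3](OC)=[S:5]>>CCOC(=O)[C:7]([CH2:4][S:5][C:3](OC)=[O:6])=[CH2:8]`.

The two reactions shown share their class: either one, taken from left to right as drawn, is a [3,3] rearrangement of an O-allylic thiono compound to the S-allylic thiolo compound, drawn as one step.

One group is swapped between the two structures: the substituent on C7, a phenyl ring in the phenyl member and an ethoxycarbonyl group in the ethoxycarbonyl member. On the left-hand side of either reaction stands the thiono compound: C3 carries a methoxy group, a double bond to S5 and a single bond to O6, and O6 is joined through the methylene carbon C8 to C7, which has a double bond to the terminal methylene C4. On the right-hand side stands the thiolo compound: C3 has a double bond to O6 and a single bond to S5, S5 is joined through C4 to C7, and C7 has a double bond to the terminal methylene C8. New on the right-hand side is the S5-C4 bond; the O6-C8 bond is gone. In both members, C3-O6 rises to a double bond, S5-C3 drops to a single bond, C8-C7 rises to a double bond, and C7-C4 drops to a single bond. On both sides the swapped group is bonded directly to C7, an atom whose bonds change, and C7 stands between C4 and C8.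

The four numbers rest on the structures optimised at B3LYP-D3(BJ)/def2-SVP; only the level changes; the reaction energies stay electronic and in the gas phase; either member's reaction energy is a difference between the reactant and the product, each at its lowest located minimum: right-hand side less left-hand side; reaction energies are ranked with their signs, the more negative being the lower, and not ranked at 1.0 kcal/mol or less apart.

At B3LYP/def2-SVP the phenyl member shows a reaction energy of -14.5 kcal/mol, the ethoxycarbonyl member one of -13.3 kcal/mol; the phenyl member's reaction energy is the lower of the two, by 1.2 kcal/mol.

For the reaction energy at B3LYP-D3(BJ)/def2-SVP the calculation returns -15.0 kcal/mol for the phenyl member and -15.1 kcal/mol for the ethoxycarbonyl member; with a difference of 0.1 kcal/mol no lower member is named.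

The difference, the ethoxycarbonyl member's reaction energy less the phenyl member's, is itself a reaction energy: that of a formal exchange, the ethoxycarbonyl member's reaction run forwards and the phenyl member's run backwards.

Putting B3LYP-D3(BJ)/def2-SVP in place of B3LYP/def2-SVP shifts the phenyl member's reaction energy by -0.5 kcal/mol and the ethoxycarbonyl member's by -1.8 kcal/mol: the difference goes from +1.2 kcal/mol to -0.1 kcal/mol, a change of 1.3 kcal/mol.

In this class, where 143 pairs of 121 reactions are counted, this change of level shifts a reaction energy by 1.0 kcal/mol and the difference within a pair by 1.1 kcal/mol, median sizes; in eight pairs out of ten the difference changes by at most 2.0 kcal/mol; 73 pairs can be ranked at B3LYP/def2-SVP, and at B3LYP-D3(BJ)/def2-SVP the ranking is unchanged in 40, reversed in 3 and lost, as too close, in 30; this pair is part of that count.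

If a further pair from the class is to be judged, no correction is applied: the difference at B3LYP/def2-SVP is taken over at B3LYP-D3(BJ)/def2-SVP, and eight times out of ten that misses by 2.0 kcal/mol or less; the lower member stays the lower in 40 of 73 pairs that can be ranked; in this class one reaction energy alone shifts no more than a difference changes: 1.0 kcal/mol against 1.1 kcal/mol in the median; the accuracy of either level is not what these counts test.

Held against that rule, this pair's difference changes by 1.3 kcal/mol, within the rule's 2.0 kcal/mol; at B3LYP/def2-SVP the lower reaction energy belongs to the phenyl member; at B3LYP-D3(BJ)/def2-SVP the call is too close.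

How often such an estimate holds was counted on some computed cases of the class; for further cases it may hold less often.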